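`[CoH:1]<-1(<-[C-]#[O+])(<-[P:5](c2ccccc2)(c2ccccc2)c2ccccc2)(<-[C-]#[O+])<-[CH:3](=[CH2:4]1)CC[C@]1(N(C(=O)CC)N=C(S1)NC(CC)=O)C`

Next to the metal sit a hydride, H1, and a terminal alkene, C3-C4. The alkene carbon C3 carries a side chain that ends in a thiadiazoline ring, and C4 is the terminal methylene carbon. The ring bears a methyl group, a propanoyl group on nitrogen, and a propanamide group on the carbon beside sulfur. `[CoH:1]<-1(<-[C-]#[O+])(<-[P:5](c2ccccc2)(c2ccccc2)c2ccccc2)(<-[C-]#[O+])<-[CH:3](=[CH2:4]1)CC[C@]1(N(C(=O)CC)N=C(S1)NC(CC)=O)C>>[Co:1]([CH2:4][CH2:3]CC[C@]1(C)SC(NC(CC)=O)=NN1C(=O)CC)(<-[C-]#[O+])(<-[C-]#[O+])<-[P:5](c1ccccc1)(c1ccccc1)c1ccccc1`. How is this drawing to be read? Arrows mark ligand atoms that lend electrons to the metal, and arrows from neighbouring carbons stand together for one side-on hold. What else sits on cobalt? In the starting complex Co1 carries triphenylphosphine and two carbon monoxide ligands. The end structure gives C4 as the carbon on cobalt, with C3 bearing the former H1 and the side chain. In kind, the step is an insertion of an alkene into a cobalt-hydrogen bond that gives the linear alkyl. Which atoms move? C3-H1 forms while Co1-H1 and Co1-C3 turn into an agostic contact. The thiadiazoline ring and its acyl groups keep their connections from the start structure to the end structure. The origin of coordinates and energies is a neural network potential named OrbMol v2; OrbMol v2 aims to copy ωB97M-V/def2-TZVPD, and a small network taught at this level on similar steps corrected geometries and energies alike. The drawing still leaves several matters open. How does the alkene stand against the metal-hydrogen bond? At the start the alkene is already lined up with the bond from Co1 to H1. Where does the phosphorus stand on the metal? At the start P5 stands beside H1 on Co1, and at the end it still stands beside H1. How many arrangements of the ligands enter here? One arrangement of the ligands was computed. Does another part of the molecule compete? No other reactive group of the molecule was tested. Which spin state applies? All three points were calculated as singlets. What holds the migrating hydrogen after the step? At the end H1 and C3 are held by Co1 in an agostic contact, which the drawing omits.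

The shape can now be followed along the path. The migrating hydrogen comes first, with its bond to the metal. Co1-H1 goes from 1.47 Å at the start to 1.50 Å at the saddle and to 1.76 Å at the end. Its new partner comes next. C3-H1 runs from 1.64 Å at the transition state to 1.17 Å at the end. The carbon bearing the side chain gives the following series. Co1-C3 moves from 2.24 Å at the start to 2.16 Å in the transition structure and to 2.23 Å at the end. The terminal carbon gives its own pair of values. Co1-C4 is 2.08 Å at the transition state and 1.95 Å at the end. The alkene unit has its carbon-carbon bond as a gauge. C3-C4 comes to 1.40 Å at the saddle, against 1.36 Å at the start and 1.50 Å at the end. The phosphine bond completes the list of distances. Co1-P5 moves from 2.19 Å at the start to 2.21 Å in the transition state and to 2.23 Å at the end. Angles complete the picture of the migrating hydrogen. The angle C4-Co1-H1 is 88° in the transition structure, and at the transition state the angle Co1-H1-C3 comes to 87°.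

The energies follow the same path. Gas-phase electronic energy is meant, counted from the first minimum. The insertion passes over an activation barrier of 1.9 kcal/mol. The barrier is that of a single starting conformer. The second minimum sits 7.5 kcal/mol below the first. The profile also contains an activation barrier of 9.4 kcal/mol for the way back. In one direction, forward or back, the barrier is near the method's error. Zero-point energy is missing from the electronic energies, while a hydrogen moves in this step. The calculation did not choose which carbon ends on cobalt; the drawing set it.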